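`F[C:8]1=[CH:6][CH2:1][CH:10]=[CH:11][CH2:5]1`

Two bonds to hydrogen have to go and one new bond has to appear between the departing atoms: H1-C1 breaks, C5-H5 breaks, and H1-H5 forms. Where do these atoms sit? In `F[C:8]1=[CH:6][CH2:1][CH:10]=[CH:11][CH2:5]1`, C1 and C5 are the two ring carbons that each carry two hydrogens. C6 and C8 lie between them along one path round the six-membered ring, and C10 and C11 lie between them along the other. The fluorine stands on C8, and the carbon-fluorine bond is absent from the bonds that change. The products are `Fc1ccccc1` and `[H][H]`. The step drawn here, read from left to right, is a loss of dihydrogen from a cyclohexa-1,4-diene to an arene.

A sceptic asks of any barrier which structures and which level stand behind it. The saddle point and the minima on both sides were optimised at B3LYP-D3(BJ)/def2-SVP, and every other level here is a single point on those structures. What has to be known, then? How high is the barrier at the level of the optimisation? What does each other level give for the same saddle point? What does each give for the balance between the two sides? And how large is each shift against the level of the optimisation?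

Unless something else is named, an energy here is an electronic energy at B3LYP-D3(BJ)/def2-SVP in the gas phase, and a barrier is counted from the reactant at its lowest located minimum. For the step as drawn, the calculation arrives at a 50.2 kcal/mol barrier in electronic energy above the reactant at its lowest located minimum at B3LYP-D3(BJ)/def2-SVP in the gas phase. What is the barrier once the dispersion term is taken out? The saddle point then carries a 52.4 kcal/mol barrier in electronic energy above the reactant at its lowest located minimum at B3LYP/def2-SVP//B3LYP-D3(BJ)/def2-SVP in the gas phase. And with the dispersion term back in place and the basis set changed? One such level brings a 53.0 kcal/mol barrier in electronic energy above the reactant at its lowest located minimum at B3LYP-D3(BJ)/6-31G(d)//B3LYP-D3(BJ)/def2-SVP in the gas phase. Another brings a 50.9 kcal/mol barrier in electronic energy above the reactant at its lowest located minimum at B3LYP-D3(BJ)/def2-TZVP//B3LYP-D3(BJ)/def2-SVP in the gas phase. One further question concerns a different functional with a basis set of its own, and there the calculation reports a 55.3 kcal/mol barrier in electronic energy above the reactant at its lowest located minimum at ωB97X-D/6-311+G(d,p)//B3LYP-D3(BJ)/def2-SVP in the gas phase.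

Now the two ends of the step, the diene on one side and the arene with dihydrogen on the other. What does the balance between them come to at each level? The level of the optimisation has a reaction energy in electronic energy between the separate, relaxed molecules of the two sides at B3LYP-D3(BJ)/def2-SVP in the gas phase that comes to -0.3 kcal/mol. Next stands a reaction energy in electronic energy between the separate, relaxed molecules of the two sides at B3LYP/def2-SVP//B3LYP-D3(BJ)/def2-SVP in the gas phase that comes to -1.4 kcal/mol. The two other basis sets give a reaction energy in electronic energy between the separate, relaxed molecules of the two sides at B3LYP-D3(BJ)/6-31G(d)//B3LYP-D3(BJ)/def2-SVP in the gas phase that comes to -0.6 kcal/mol. Beside it comes a reaction energy in electronic energy between the separate, relaxed molecules of the two sides at B3LYP-D3(BJ)/def2-TZVP//B3LYP-D3(BJ)/def2-SVP in the gas phase that comes to -1.9 kcal/mol. The remaining level has a reaction energy in electronic energy between the separate, relaxed molecules of the two sides at ωB97X-D/6-311+G(d,p)//B3LYP-D3(BJ)/def2-SVP in the gas phase that comes to 3.3 kcal/mol.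

What is left is the size and direction of each shift in the barrier, taken in the same sequence. At B3LYP-D3(BJ)/def2-SVP, in electronic energy, the D3(BJ) dispersion term lowers the barrier, counted from the reactant at its lowest located minimum, by 2.3 kcal/mol. Turning to the basis sets, in electronic energy in the gas phase, the change from B3LYP-D3(BJ)/def2-SVP to B3LYP-D3(BJ)/6-31G(d)//B3LYP-D3(BJ)/def2-SVP raises the barrier, counted from the reactant at its lowest located minimum, by 2.8 kcal/mol. For the other basis set, in electronic energy in the gas phase, the change from B3LYP-D3(BJ)/def2-SVP to B3LYP-D3(BJ)/def2-TZVP//B3LYP-D3(BJ)/def2-SVP moves the barrier, counted from the reactant at its lowest located minimum, by 0.7 kcal/mol, which counts as about the same. Finally, in electronic energy in the gas phase, the change from B3LYP-D3(BJ)/def2-SVP to ωB97X-D/6-311+G(d,p)//B3LYP-D3(BJ)/def2-SVP raises the barrier, counted from the reactant at its lowest located minimum, by 5.1 kcal/mol.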